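Start with what sits at the reacting atoms, and read it straight off the drawing: `CC[N+:8](=[CH2:9])[O-:6].N#CC[CH:7]=[CH2:5]>>CC[N:8]1[CH2:9][CH2:5][C@@H:7](CC#N)[O:6]1`. What does the left-hand molecule carry? N8 bears an ethyl group, a double bond to C9 and a single bond to O6. N8 has the formal positive charge and O6 the formal negative one. C9 is a methylene end, with two hydrogens and no carbon substituent. And the partner? Its double bond runs between C5 and C7. C5 is a terminal methylene, also with two hydrogens. C7 has one hydrogen and one substituent, a methylene carbon that carries the cyano group. The cyano group therefore stands one carbon away from C7, and the methylene between them is the neighbour of that reacting atom.

The step drawn here, read from left to right, is a 1,3-dipolar cycloaddition of a nitrone to an alkene.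

Now you can follow the atoms across the arrow. Which new bonds do you have to draw? There are two. C9-C5 forms, joining the methylene end of the nitrone to the terminal carbon of the alkene. O6-C7 forms, joining the oxygen to the substituted carbon of the alkene. Which double bonds are lost? C9-N8 drops to a single bond, and C5-C7 drops to a single bond. Does anything break outright? Nothing does: N8 and O6 stay joined, by a bond drawn single on both sides of the arrow. Both formal charges are gone from the product, `CCN1CC[C@@H](CC#N)O1`.

Walk round its ring, and you go from N8 to C9, on to C5, on to C7, on to O6 and back to N8: five atoms, with the nitrogen and the oxygen side by side. What has become of the groups? The ethyl group stays on N8, and the methylene with its cyano group stays on C7. C7 now has four different neighbours, and it is drawn with a defined configuration. C9 and C5 are two adjacent ring methylenes.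

A path was traced from the saddle point down to both ends. At that saddle point the reacting atoms form a ring of five atoms, and the shape of the transition state is endo.

Energies are electronic, at B3LYP-D3(BJ)/def2-SVP in the gas phase, counted from the complex of the two partners; how far a bond has come means the share made of its change in Wiberg bond order between the path's two ends. The barrier comes to 15.2 kcal/mol, the reaction energy to -23.2 kcal/mol. The saddle point in numbers: C9-C5 2.14 Å (bond order 0.42) and O6-C7 2.13 Å (bond order 0.34). 39%: so far, on the mean, the two forming bonds have come at the saddle point; over 415 steps of the class, computed alike, the median is 39%, and the middle eight tenths run from 30% to 42%: this step lies inside that span. These steps split at their median reaction energy, -20.9 kcal/mol: the more downhill half has its saddle points at a median of 37%, the other half at 41%: in this class the bonds have come less far at the saddle points of the more downhill steps; this step is of the more downhill half. Three classes, computed alike and ordered by their median reaction energies, each with that median and, behind it, the median of how far the bonds have come at its saddle points: 274 steps of the kind a retro-Diels-Alder loss of dinitrogen from a 3,6-dihydropyridazine to a diene: -31.5 kcal/mol, 38%; this step's own class, 415 steps: -20.9 kcal/mol, 39%; 90 steps of the kind a retro-Diels-Alder loss of an alkyne from a 7-oxanorbornadiene to a furan: +11.2 kcal/mol, 60%. On a next step of this step's class allow for 9 points to either side of the class's median: eight of ten or more of its steps lie within that; less far the more downhill that next step is.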